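`C=C/[CH:1]=[N+:2](/C)[O-:3].CCN(C)[C:4]#[N:7]`

Notes to self on this step, written so I can rebuild it from the drawing. Two bonds have to be made, C1-N7 and O3-C4, and the drawing shows no bond cut outright. C1-N2 drops to a single bond. The triple bond N7-C4 drops to a double bond. The whole thing as drawn: `C=C/[CH:1]=[N+:2](/C)[O-:3].CCN(C)[C:4]#[N:7]>>C=C[C@@H:1]1[N:2](C)[O:3][C:4](N(C)CC)=[N:7]1`.

Go through the partners one at a time. In `C=C/[CH:1]=[N+:2](/C)[O-:3]`, C1 carries a hydrogen and a vinyl group and is double bonded to N2. N2 carries a methyl group, a formal plus charge and O3, and O3 holds the formal minus charge. In `CCN(C)[C:4]#[N:7]`, C4 is triple bonded to N7 and single bonded to an amine nitrogen bearing one methyl and one ethyl group. N7 has no other substituent. The chain C1, N2, O3 has two ends, and C4 and N7 bridge them, so joining C1 to N7 and O3 to C4 closes a ring. The product `C=C[C@H:1]1[N:7]=[C:4](N(C)CC)[O:3][N:2]1C` has a five-membered ring of C1, N2, O3, C4 and N7, with the vinyl group still on C1, the methyl group still on N2, the amine nitrogen still on C4, and no formal charges.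

The step drawn here, read from left to right, is a 1,3-dipolar cycloaddition of a nitrone to a cyano group.

Conventions for these notes: unless something else is named, barriers are counted from the complex of the two partners and given in electronic energy, in the gas phase, at B3LYP-D3(BJ)/def2-SVP. Bond orders are Wiberg bond orders in the IAO basis.

Open at this stage: where the transition state lies, how high it is, how far the new bonds have got there, and whether they change one after the other.

The distances to watch are C1-N7 and O3-C4. In the calculation, at 49% of the stretch of the path in which the bonds change, the electronic energy at B3LYP-D3(BJ)/def2-SVP in the gas phase is 21.0 kcal/mol above the complex of the two partners, with C1-N7 at 2.11 Å (bond order 0.31), O3-C4 at 1.96 Å (0.36). Where does the transition state lie? The transition state comes at 53% of the stretch of the path in which the bonds change. How high is it? The climb comes out as a barrier of 21.2 kcal/mol at B3LYP-D3(BJ)/def2-SVP in the gas phase, in electronic energy, above the complex of the two partners. Beside it stands a barrier of 20.6 kcal/mol at ωB97M-V/def2-TZVP//B3LYP-D3(BJ)/def2-SVP in the gas phase, in electronic energy, above the complex of the two partners. How far have the two new bonds got at that transition state? The two forming bonds have made 38% of their change in bond order at the transition state, on average: by that measure (under 40% early, over 60% late) it is early; where it lies on the way, in per cent of the stretch, is another measure. And do O3-C4 and C1-N7 change one after the other, or together? Along the path O3-C4 and C1-N7 change together. Bond by bond, O3-C4 reaches half of its change at 61% of the stretch of the path in which the bonds change, and C1-N7 reaches half of its change at 62% of that stretch.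

Back to C1, N7, O3 and C4 for one more look. On the computed path, at 98% of the stretch of the path in which the bonds change, the electronic energy at B3LYP-D3(BJ)/def2-SVP in the gas phase is 9.4 kcal/mol below the complex of the two partners, with C1-N7 at 1.52 Å (bond order 0.94), O3-C4 at 1.43 Å (0.95). From the point at 98% of that stretch the energy has 6.9 kcal/mol yet to fall to the minimum at the product end of the path. The computed step has a reaction energy of -16.3 kcal/mol at B3LYP-D3(BJ)/def2-SVP in the gas phase, in electronic energy, between the minima at the two ends of the path.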